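The forecaster thought first that the two ends of the three-nitrogen chain would behave differently. The step as drawn: `C/[N:6]=[N+:9](\C)[N-:7]C(=O)C(F)(F)F.C1CC1[CH:1]=[CH2:4]>>C[N:6]1[N:9](C)[N:7](C(=O)C(F)(F)F)[C@@H:1](C2CC2)[CH2:4]1`. As drawn, from left to right, this step is a 1,3-dipolar cycloaddition of an azimine to an alkene. Partner A is `C/[N:6]=[N+:9](\C)[N-:7]C(=O)C(F)(F)F`, which bears N6, N7 and N9, and partner B is `[CH2:4]=[CH:1]C1CC1`, which bears C1 and C4.

Reading the drawing before anything else. In partner A the chain runs N6, N9, N7. N9 is the middle atom, bears a methyl group and carries the formal positive charge. N7 carries the formal negative charge and bears the trifluoroacetyl group, attached through its carbonyl carbon. N6 bears a methyl group and is double-bonded to N9. In partner B, C4 is the methylene end of the alkene and C1 is the carbon that bears the cyclopropyl group. Two bonds must form: N6-C4 and N7-C1. The drawn double bonds N6-N9 and C4-C1 drop to single bonds. The drawn product holds a five-membered ring with three nitrogens in a row and two carbons, carries no formal charges, and keeps the cyclopropyl ring as it was.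

Back to the forecast, which had only these structures to go on. The forecaster reasoned that the trifluoroacetyl group on N7 would pull electron density away from that end. It expected N6 to be the richer end with only a methyl group on it. The forecaster reasoned that attack on the unsubstituted C4 would build partial positive character at C1, and it thought the cyclopropyl group could stabilise that charge. The forecaster expected N7-C1 to stay longer than N6-C4 at the transition state because N7 should be the weaker nucleophile. It guessed one length for each of the two bonds. The forecaster judged the azimine fairly reactive and the alkene an ordinary monosubstituted one. It expected the cost of uniting two molecules to come on top of the electronic climb. It guessed one figure for the free-energy barrier from that. Both forming bonds should still be long at the transition state, and the ring closure should release energy. The forecaster concluded that the transition state would be early.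

Now the calculation. The path runs in one stage. The transition state on that path is the exo one. Start with the geometry at the saddle point, bond by bond. The optimised structure has N6-C4 at 2.00 Å at the transition state; the forecast of 2.15 Å for N6-C4 came out 0.15 Å too long, which counts as a hit. At the other new bond the calculation has N7-C1 at 2.27 Å. The forecast of 2.40 Å for N7-C1 came out 0.13 Å too long, which counts as a hit. Side by side, N6-C4 at the transition state, 2.00 Å, is shorter than N7-C1, 2.27 Å. For scale, the closed ring has N6-C4 at 1.45 Å at the product end of the path and N7-C1 at 1.49 Å.

Next, the electronic side of the same structure. The charges are IAO charges and the bond orders are of Wiberg's kind, in the IAO basis, at B3LYP-D3(BJ)/def2-SVP. The two new bonds show a bond order of 0.47 for N6-C4 at the transition state and a bond order of 0.28 for N7-C1. The two drawn double bonds stand at a bond order of 1.31 for N6-N9 and a bond order of 1.43 for C4-C1. How far along is each new bond? N6-C4 stands at 47% of its change in bond order, and N7-C1 stands at 30% of its change in bond order. On average the two forming bonds stand at 38% of their change in bond order, beside a synchronicity of 0.78 at the transition state. As for the place of the saddle point on the path, the blind forecast that the transition state would be early holds: the transition state is early.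

Energies now. Barriers are counted from the separated molecules; unless something else is named they are given in free energy (low modes after Grimme, 1 atm), in the gas phase, at ωB97X-D/def2-TZVP//B3LYP-D3(BJ)/def2-SVP. The frontier orbitals come first. Partner A has the HOMO of partner A at -7.2 eV at B3LYP-D3(BJ)/def2-SVP and the LUMO of partner A at -2.8 eV at B3LYP-D3(BJ)/def2-SVP. Partner B has the HOMO of partner B at -6.8 eV at B3LYP-D3(BJ)/def2-SVP and the LUMO of partner B at 0.3 eV at B3LYP-D3(BJ)/def2-SVP. Pairing them across, the gap from the HOMO of partner A to the LUMO of partner B at B3LYP-D3(BJ)/def2-SVP, 7.4 eV, is larger than the gap from the HOMO of partner B to the LUMO of partner A at B3LYP-D3(BJ)/def2-SVP, 4.0 eV.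

What does it cost to bend the two molecules into their saddle-point shapes? The electronic distortion energy of partner A at B3LYP-D3(BJ)/def2-SVP in the gas phase, 11.0 kcal/mol, is larger than that of partner B, 8.8 kcal/mol. Against those two costs stands an electronic interaction energy of -17.4 kcal/mol between the two distorted partners at the transition state at B3LYP-D3(BJ)/def2-SVP in the gas phase. The 11.0 kcal/mol of electronic energy to distort partner A, the 8.8 kcal/mol of electronic energy to distort partner B and the electronic interaction energy of -17.4 kcal/mol between them add up to the barrier of 2.4 kcal/mol in electronic energy above the separated molecules at B3LYP-D3(BJ)/def2-SVP in the gas phase.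

The ring closure as a whole comes to a -25.4 kcal/mol reaction energy in free energy (low modes after Grimme, 1 atm) between the separate, relaxed molecules of the two sides at ωB97X-D/def2-TZVP//B3LYP-D3(BJ)/def2-SVP in the gas phase. The climb to the saddle point comes out as a barrier of 28.6 kcal/mol in free energy (low modes after Grimme, 1 atm) above the separated molecules at ωB97X-D/def2-TZVP//B3LYP-D3(BJ)/def2-SVP in the gas phase. The blind forecast of 22.0 kcal/mol for the barrier in free energy (low modes after Grimme, 1 atm) above the separated molecules at ωB97X-D/def2-TZVP//B3LYP-D3(BJ)/def2-SVP in the gas phase came out 6.6 kcal/mol too low.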